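In the labelled reaction `O=[S:8]1(=O)[CH2:7][C:5](OC(F)(F)F)=[C:2](C(F)(F)F)[CH2:9]1>>O=[S:8]=O.FC(F)(F)O[C:5](=[CH2:7])[C:2](C(F)(F)F)=[CH2:9]`, the sulfur atom S8 carries two oxygen atoms and two methylene groups, C7 and C9; the ring carbon next to C7 is C5, which bears a trifluoromethoxy group, and the ring carbon next to C9 is C2, which bears a trifluoromethyl group.

As drawn, from left to right, this step is a cheletropic loss of sulfur dioxide from a 3-sulfolene to a diene.

The reactant `O=[S:8]1(=O)[CH2:7][C:5](OC(F)(F)F)=[C:2](C(F)(F)F)[CH2:9]1` is a single molecule with a five-membered ring, made up of S8, C7, C5, C2 and C9. Each of its two substituents holds three fluorine atoms. In the trifluoromethoxy group an oxygen atom stands between C5 and the fluorinated carbon, whereas the fluorinated carbon of the trifluoromethyl group is bonded directly to C2.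

Two separate molecules stand on the product side. One is sulfur dioxide, `O=[S:8]=O`, in which S8 is bonded to its two oxygen atoms alone. The other is the open-chain diene `[CH2:7]=[C:5](OC(F)(F)F)[C:2](=[CH2:9])C(F)(F)F`, whose four-carbon backbone runs C7, C5, C2, C9, with a methylene end at C7 and another at C9.

C7-S8 breaks, and C9-S8 breaks. No pair of atoms is newly joined on the product side. C7-C5 rises to a double bond, and C2-C9 rises to a double bond. C5-C2 drops to a single bond.

One set of geometries, optimised at B3LYP-D3(BJ)/def2-SVP, serves both levels; all energies are electronic energies in the gas phase; each reaction energy is taken between the separate, relaxed molecules of the two sides.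

From B3LYP/def2-SVP to B3LYP-D3(BJ)/def2-SVP this step's reaction energy goes from -3.5 kcal/mol to 3.1 kcal/mol; that is a shift of +6.6 kcal/mol; the reaction energy's sign turns between the two levels.

Over 493 counted steps of this class, the median shift is +7.6 kcal/mol, with eight of ten between +6.3 kcal/mol and +10.1 kcal/mol; this step is among those counted and lies inside that span.

Given a further step of the class, its reaction energy at B3LYP/def2-SVP plus 7.6 kcal/mol stands for the one at B3LYP-D3(BJ)/def2-SVP; the margin is 2.5 kcal/mol (how far the span above reaches from its median); it is the shift's spread that the margin measures: how near either level comes to the true value is another matter.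

On this step: -3.5 kcal/mol plus 7.6 kcal/mol gives 4.1 kcal/mol; the calculation at B3LYP-D3(BJ)/def2-SVP has 3.1 kcal/mol, a gap of 1.0 kcal/mol, inside the margin. B3LYP-D3(BJ)/def2-SVP puts this step's reaction energy too low: on the same geometries ωB97M-V/def2-TZVP gives +12.8 kcal/mol.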